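The reaction as drawn is `C[C:5]#[N+:4][CH-:3]/[CH:1]=[C:10](/C1CCCC1)[CH3:9]>>C/[CH:5]=[N:4]/[CH:3]=[CH:1]\[C:10](C1CCCC1)=[CH2:9]`. On the left, C5 carries a methyl group and is triply bound to N4, which bears the formal positive charge. C3 bears the formal negative charge, one hydrogen and the vinyl carbon C1. C1 is doubly bound to C10, and C10 carries a cyclopentyl group and the methyl carbon C9, on which H9 sits. On the right, C5 bears the methyl group, the former H9 and a double bond to N4. N4 is singly bound to C3, C3 is doubly bound to C1, and C1 is singly bound to C10. C10 keeps the cyclopentyl group and is doubly bound to C9, now a methylene end. As drawn, from left to right, this step is a [1,6] shift of hydrogen from a methyl group, cis to the dipole on the far carbon of the vinyl group, to the nitrile carbon of a C-vinyl nitrile ylide, giving a 2-azatriene.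

As drawn, H9-C5 forms and H9-C9 breaks. Along the chain between those two carbons, C9-C10 rises to a double bond, C10-C1 drops to a single bond and C1-C3 rises to a double bond. The formal charges on N4 and C3 are gone on the right. Heights and positions along the path lie outside the drawing and come from the calculation.

For the numbers that enter from here on, here the level is B3LYP-D3(BJ)/def2-SVP in the gas phase, energies are told in electronic energy and a barrier is measured from the minimum at the reactant end of the path, save where something else is named. As for the bonds, by bond order is meant the Wiberg bond order in the IAO basis, by charge the IAO charge. The atom to follow is H9, with its distances to C5 and C9. 1% of the way along the stretch of the path in which the bonds change, the electronic energy at B3LYP-D3(BJ)/def2-SVP in the gas phase lies 6.0 kcal/mol above the minimum at the reactant end of the path; H9-C5 measures 2.13 Å (bond order 0.05), H9-C9 measures 1.12 Å (0.90).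

Where does the transition state lie on the path? The transition state is reached at 59% of the stretch of the path in which the bonds change. How high does it stand? The climb comes out as an 11.7 kcal/mol barrier at B3LYP-D3(BJ)/def2-SVP in the gas phase, in electronic energy, above the minimum at the reactant end of the path. Beside it stands a 14.5 kcal/mol barrier at ωB97M-V/def2-TZVP//B3LYP-D3(BJ)/def2-SVP in the gas phase, in electronic energy, above the minimum at the reactant end of the path. How far along is the transition state as a whole, judged by bond order? The two forming and breaking bonds have made 41% of their change in bond order at the transition state, on average: by that measure (under 40% early, over 60% late) it is central; where it lies on the way, in per cent of the stretch, is another measure. The path runs in one stage.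

The atoms to follow are again H9, C5 and C9. 75% of the way along the stretch of the path in which the bonds change, the electronic energy at B3LYP-D3(BJ)/def2-SVP in the gas phase lies 3.7 kcal/mol above the minimum at the reactant end of the path; H9-C5 measures 1.16 Å (bond order 0.74), H9-C9 measures 1.64 Å (0.18). The point at 75% of that stretch is not the path's end: its energy stands 22.0 kcal/mol above the minimum at the product end of the path. The calculation gives a -18.3 kcal/mol reaction energy at B3LYP-D3(BJ)/def2-SVP in the gas phase, in electronic energy, between the minima at the two ends of the path.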